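`C/[N:5]=[N+:8](\C)[N-:6]C(=O)C(F)(F)F.C[CH:2]=[CH2:7]>>C[N:5]1[N:8](C)[N:6](C(=O)C(F)(F)F)[C@@H:2](C)[CH2:7]1`

`C/[N:5]=[N+:8](\C)[N-:6]C(=O)C(F)(F)F.COC[CH:2]=[CH2:7]>>COC[C@@H:2]1[N:6](C(=O)C(F)(F)F)[N:8](C)[N:5](C)[CH2:7]1`

The pair shown is made of two reactions of a single class: from left to right as drawn, a 1,3-dipolar cycloaddition of an azimine to an alkene each time.

In both the methyl member and the methoxymethyl member, the left-hand side holds the same azimine: a chain of three nitrogen atoms in which N5 carries a methyl group and is doubly bonded to N8, the positively charged centre with a methyl group of its own, while the negatively charged N6 carries the trifluoroacetyl group. Beside it stands a terminal alkene with the double bond C2-C7, in which C7 is a methylene end and C2 bears one hydrogen and a substituent. The right-hand side of each member is a single molecule, a saturated five-membered ring of three nitrogen atoms and two carbon atoms, with no formal charges. It has two bonds that the left-hand side lacks: N5-C7 and N6-C2 form. The double bonds N5-N8 and C7-C2 are gone: each drops to a single bond. The one group that is changed is the substituent on C2, a methyl group in the methyl member and a methoxymethyl group in the methoxymethyl member. On the left-hand side this group sits on an atom whose bonds change, the alkene carbon C2; on the right-hand side it sits on that same atom, now a ring carbon bonded to N6. Within the methoxymethyl group, the methylene carbon stands next to C2 and the oxygen one atom further off.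

Reaction energies are ranked with their signs, the more negative being the lower, and not ranked at 1.0 kcal/mol or less apart; right-hand side less left-hand side, taken between the separate, relaxed molecules of the two sides: that is either member's reaction energy; the four numbers rest on the structures optimised in the gas phase; only the medium changes; the reaction energies stay electronic and at B3LYP-D3(BJ)/def2-SVP. In the gas phase the methyl member shows a reaction energy of -49.9 kcal/mol, the methoxymethyl member one of -51.5 kcal/mol, so that the methoxymethyl member lies 1.6 kcal/mol lower. The methyl member's reaction energy in a conductor-like polarizable continuum model of acetonitrile amounts to -43.1 kcal/mol, the methoxymethyl member's to -43.7 kcal/mol; neither is named as the lower, since 0.6 kcal/mol is too close to call. The methoxymethyl member's reaction energy less the methyl member's equals the energy of an exchange on paper, in which the methoxymethyl member's reaction runs forwards and the methyl member's backwards. From the gas phase to the conductor-like model of acetonitrile, +6.8 kcal/mol is the shift of the methyl member's reaction energy and +7.8 kcal/mol that of the methoxymethyl member's; the difference reads -1.6 kcal/mol in the gas phase and -0.6 kcal/mol in the conductor-like model of acetonitrile and so changes by 1.0 kcal/mol. From 214 reactions of this class 289 pairs were formed and counted: this change of medium shifts a reaction energy by 6.1 kcal/mol and the difference within a pair by 1.0 kcal/mol, median sizes; in eight pairs out of ten the difference changes by at most 1.7 kcal/mol; of 224 pairs with a lower member in the gas phase, that member is still the lower in the conductor-like model of acetonitrile in 193, the other one in 1, and the call is too close in 30; that count includes this pair. Looking ahead to the next pair of this class, the difference in the conductor-like model of acetonitrile can be put equal to the one in the gas phase, a rule that is off by 1.7 kcal/mol or less eight times out of ten; in 193 of the 224 ranked pairs the lower member stays the same; one reaction energy alone shifts by 6.1 kcal/mol in the median, at least double the 1.0 kcal/mol of a difference; what is measured is the change of medium, not the error of the continuum model. In this pair the difference changes by 1.0 kcal/mol, within the rule's 1.7 kcal/mol; in the gas phase the lower reaction energy belongs to the methoxymethyl member; in the conductor-like model of acetonitrile the call is too close.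

How often such an estimate holds was counted on some computed cases of the class; for further cases it may hold less often.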